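How high is the barrier for `C[c:2]1nc[cH:9][n:5][n:4]1.Cl[C:1]#[CH:8]>>C[c:2]1nc[cH:9][cH:8][c:1]1Cl.[N:5]#[N:4]`, and how much does that number depend on the level of theory?

Start with the bonds. C2-C1 and C9-C8 have to form, while C2-N4 and N5-C9 have to break. The ring of `C[c:2]1nc[cH:9][n:5][n:4]1` has six atoms, and C2, which carries the methyl group, and C9, which carries a hydrogen, sit across it from each other. In `[CH:8]#[C:1]Cl`, C1 carries the chlorine and C8 the hydrogen. C1 bonds to C2 and C8 bonds to C9. N4 and N5 stay bonded to each other and leave the ring as `N#N`. What remains is `C[c:2]1nc[cH:9][cH:8][c:1]1Cl`, a six-membered ring with one nitrogen, where C1 now carries the chlorine beside the methyl-bearing C2.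

The step drawn here, read from left to right, is a Diels-Alder reaction of a triazine or pyridazine with an alkyne in which dinitrogen leaves in the same kinetic step. From the saddle point the path followed at this level leads down to the aromatic ring and dinitrogen and passes the bicyclic adduct's geometry without stopping at a minimum.

Two questions are open. How high is the saddle point, and how much of that number belongs to the level? The saddle point and the minima on both sides were optimised at B3LYP-D3(BJ)/def2-SVP, and each other level here is a single point on those structures. Begin with the level that found them. What follows is electronic energy at B3LYP-D3(BJ)/def2-SVP in the gas phase, with each barrier counted from the separated molecules, wherever nothing else is named. The calculation gives a 21.1 kcal/mol barrier at B3LYP-D3(BJ)/def2-SVP in the gas phase, in electronic energy, above the separated molecules. For the whole step, it finds a reaction energy of -105.5 kcal/mol at B3LYP-D3(BJ)/def2-SVP in the gas phase, in electronic energy, between the separate, relaxed molecules of the two sides.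

Next comes a single point on those same structures. It yields a 28.6 kcal/mol barrier at B3LYP/6-31G(d)//B3LYP-D3(BJ)/def2-SVP in the gas phase, in electronic energy, above the separated molecules. For the whole step, the computed figure is a reaction energy of -104.0 kcal/mol at B3LYP/6-31G(d)//B3LYP-D3(BJ)/def2-SVP in the gas phase, in electronic energy, between the separate, relaxed molecules of the two sides. What is the shift in the barrier? With B3LYP-D3(BJ)/def2-SVP as the reference, B3LYP/6-31G(d)//B3LYP-D3(BJ)/def2-SVP gives a barrier, counted from the separated molecules, that is 7.5 kcal/mol higher, in electronic energy in the gas phase.

The remaining level is again a single point on those structures. Its barrier comes out as a 28.5 kcal/mol barrier at ωB97X-D/def2-TZVP//B3LYP-D3(BJ)/def2-SVP in the gas phase, in electronic energy, above the separated molecules. The two sides of the reaction stand apart by a reaction energy of -106.0 kcal/mol at ωB97X-D/def2-TZVP//B3LYP-D3(BJ)/def2-SVP in the gas phase, in electronic energy, between the separate, relaxed molecules of the two sides. And the shift here? With B3LYP-D3(BJ)/def2-SVP as the reference, ωB97X-D/def2-TZVP//B3LYP-D3(BJ)/def2-SVP gives a barrier, counted from the separated molecules, that is 7.4 kcal/mol higher, in electronic energy in the gas phase.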